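Which bonds have to be made and which broken in `C[S@@:3](=[O:2])[CH2:5][CH:7]1CCCC1>>C[S:3][OH:2].C1CC[C:7](=[CH2:5])C1`? The step drawn here, read from left to right, is a sulfoxide syn elimination. You make one new bond, H7-O2, and you break two, H7-C7 and C5-S3. In the same step C7-C5 rises to a double bond.

What are you starting from? The reactant is one neutral molecule, and its sulfur, S3, carries three groups as drawn: a methyl group, the oxygen O2 on a double bond, and the methylene carbon C5. The stereo mark on S3 tells you that this sulfur is drawn with a defined configuration. C5 has two hydrogens and links S3 to C7. And what is C7? It is a carbon of a saturated five-membered ring, bonded to C5, to its two ring neighbours and to the hydrogen H7. No other ring carbon carries a substituent. Read along the atoms and you get the chain O2, S3, C5, C7, H7: the oxygen that takes up the hydrogen and the hydrogen itself stand at the two ends of that chain.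

What does the step leave you with? One molecule becomes two. In `[CH2:5]=[C:7]1CCCC1` the five-membered ring remains, and C7 now bears C5 as a terminal methylene on a double bond. In `C[S:3][OH:2]` O2 bears the former H7 and is singly bonded to S3, which keeps its methyl group and has lost C5, and the stereo mark on sulfur is gone.

Barriers from the reactant at its lowest located minimum, in electronic energy, in the gas phase, on geometries optimised at B3LYP-D3(BJ)/def2-SVP. 24.0 kcal/mol at B3LYP-D3(BJ)/def2-SVP, 31.7 kcal/mol at B3LYP-D3(BJ)/def2-TZVP: this step's barrier moves by +7.7 kcal/mol between the two. The class's own record, 35 steps computed alike: a median move of +6.5 kcal/mol, eight of ten from +6.0 kcal/mol to +7.2 kcal/mol: this step lies over the upper end of that span. A next step of this class computed alike: its barrier at B3LYP-D3(BJ)/def2-SVP plus the class's median, give or take 0.7 kcal/mol, is what to expect at B3LYP-D3(BJ)/def2-TZVP: it held in eight of ten or more of these steps. On this step itself 24.0 kcal/mol with the median added gives 30.5 kcal/mol, 1.2 kcal/mol from the 31.7 kcal/mol at B3LYP-D3(BJ)/def2-TZVP: outside that allowance; with nothing added the two barriers lie 7.7 kcal/mol apart; this step is one of the 35 steps counted.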